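A: Look first at the groups around the reacting atoms in `C[C:1]([CH3:5])=[CH:4][C-:9](C)[N+:6]#[C:2]c1cc(F)cc(F)c1>>C[C:1](=[CH2:5])/[CH:4]=[C:9](C)\[N:6]=[CH:2]\c1cc(F)cc(F)c1`. C5 is a methyl carbon on C1, and C1 carries a second methyl group. C2 bears a phenyl ring with two fluorine atoms. C9 has the formal negative charge and a methyl group of its own, and N6, with the formal positive charge, joins C9 to C2.

B: Which bonds have to change?

A: H5 sits on C5 in the reactant and on C2 in the product, so H5-C5 breaks and H5-C2 forms. The chain between those two carbons runs through C1, C4, C9 and N6. C5-C1 rises to a double bond, C1-C4 drops to a single bond, C4-C9 rises to a double bond, and N6-C2 drops from a triple to a double bond.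

B: And C9-N6? It is drawn single on both sides.

A: Yes, so the drawing alone leaves that bond open, and the formal charges are gone in the product.

The step drawn here, read from left to right, is a [1,6] shift of hydrogen from a methyl group, cis to the dipole on the far carbon of the vinyl group, to the nitrile carbon of a C-vinyl nitrile ylide, giving a 2-azatriene.

B: What are the open questions, then? How long are the two bonds to H5 at the saddle point, and which of them has come further?

A: The optimised structure has H5-C2 at 1.43 Å and H5-C5 at 1.30 Å at the transition state. For the two ends of the path, the calculation has H5-C5 measuring 1.11 Å at the reactant end of the path and H5-C2 measuring 1.10 Å at the product end of the path. The charges are IAO charges and the bond orders are of Wiberg's kind, in the IAO basis, at B3LYP-D3(BJ)/def2-SVP. H5-C2 has covered 42% of the way to its product bond order at the transition state, and H5-C5 has covered 43% of the way to its product bond order. At the transition state, H5-C5 and H5-C2 are about equally far along.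

B: Where does that place the saddle point between reactant and product, and what do the bonds of the chain do?

A: The transition state is central, and along the path the bonds change in one stage. In the chain we find C5-C1 with a bond order of 1.23 at the transition state and C4-C9 with a bond order of 1.26. Alongside them stand C1-C4 with a bond order of 1.54 and C9-N6 with a bond order of 1.43.

B: Does the migrating hydrogen carry charge across with it, and what happens at the two carbons?

A: Going in, the calculation has H5 with a charge of 0.14 e at the reactant end of the path, C5 with a charge of -0.39 e and C2 with a charge of -0.09 e. Next come H5 with a charge of 0.13 e at the transition state, C5 with a charge of -0.37 e and C2 with a charge of -0.01 e.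

B: How high is the climb to that structure?

A: For the energies, unless something else is named, an energy here is a free energy (harmonic, 1 M) at ωB97M-V/def2-TZVP on geometries from B3LYP-D3(BJ)/def2-SVP in the gas phase and a barrier is counted from the reactant at its lowest located minimum. The climb comes out as a 13.2 kcal/mol barrier above the reactant at its lowest located minimum, in free energy (harmonic, 1 M) at ωB97M-V/def2-TZVP//B3LYP-D3(BJ)/def2-SVP in the gas phase.

B: And where does the step end?

A: It ends with a reaction energy of -24.1 kcal/mol between the reactant and the product, each at its lowest located minimum, in free energy (harmonic, 1 M) at ωB97M-V/def2-TZVP//B3LYP-D3(BJ)/def2-SVP in the gas phase.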